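`CN(C)[C@H]1[C@H](C=O)[C@@H:8]2[C:7](=O)[O:4][C@H:3]1[CH:9]=[CH:6]2`

The bonds to look at are C8-C7 and C3-O4, in this reaction: `CN(C)[C@H]1[C@H](C=O)[C@@H:8]2[C:7](=O)[O:4][C@H:3]1[CH:9]=[CH:6]2>>O=[C:7]=[O:4].CN(C)[C@H]1[C@H](C=O)[CH:8]=[CH:6][CH:9]=[CH:3]1`. As drawn, from left to right, this step is a retro-Diels-Alder loss of carbon dioxide from the bicyclic adduct of a 2-pyrone and an alkene. The reactant is a bicyclic lactone with C8 and C3 as its two bridgeheads. Three bridges of two atoms each join them: C7 and O4, with C7 a carbonyl carbon; C6 and C9, drawn with a double bond between them; and two saturated ring carbons. C8 carries a hydrogen, and its neighbour in the saturated bridge carries a formyl group. C3 also carries a hydrogen, and its neighbour in that bridge carries a dimethylamino group. C8-C7 and C3-O4 break, and C7 and O4 leave as carbon dioxide, in which O4-C7 rises to a double bond. The other product is a six-membered carbocycle, a cyclohexadiene: C8-C6 and C9-C3 each rise to a double bond, and C6-C9 drops to a single bond. C8 now bears a hydrogen, C6 and the formyl-bearing carbon; C3 bears a hydrogen, C9 and the amino-bearing carbon. Both barriers are electronic energies in the gas phase, counted from the reactant at its lowest located minimum, on geometries from B3LYP-D3(BJ)/def2-SVP. The barrier of this step: 30.3 kcal/mol at B3LYP-D3(BJ)/def2-SVP; 37.4 kcal/mol at ωB97M-V/def2-TZVP; the move, +7.1 kcal/mol. Over 244 steps of the class, computed alike, that change has a median of +6.9 kcal/mol; its middle eight tenths run from +6.3 kcal/mol to +7.3 kcal/mol: this step lies inside that span. For a next step of this class computed alike, add the class's median to its barrier at B3LYP-D3(BJ)/def2-SVP and allow 0.6 kcal/mol either way for the barrier at ωB97M-V/def2-TZVP: of the steps counted, eight of ten or more bear that out. With nothing added this step's barriers at B3LYP-D3(BJ)/def2-SVP and at ωB97M-V/def2-TZVP lie 7.1 kcal/mol apart; the sum with the median, 37.2 kcal/mol, is 0.2 kcal/mol off, within the allowance. The 244 steps counted do not include this step.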